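Which groups sit on the reacting atoms of `Clc1cccc([N+:5]([BH3-:8])=[CH2:3])c1>>Clc1cccc([N:5]([BH2:8])[CH3:3])c1`? N5 carries a phenyl ring with a chlorine meta to it. Its two other neighbours are C3, a methylene end joined to it by a double bond, and B8, a boron joined to it by a single bond. B8 bears three hydrogens, H8 among them. The drawing puts a formal positive charge on N5 and a formal negative charge on B8.

What kind of step is this? As drawn, from left to right, this step is a hydride shift from boron to carbon in the Lewis adduct of a borane and an imine. The step starts from the Lewis adduct of the borane and the imine, and the B-N bond stays; the saddle point and the path are computed here for that adduct alone, in the gas phase.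

Which bonds change, and between which atoms? H8 is the hydrogen that changes partners: B8-H8 breaks and H8-C3 forms, a new bond to the methylene end. C3-N5 drops to a single bond.

What is new in the product? C3 is a methyl carbon, with the former H8 as its third hydrogen. B8 bears two hydrogens, and the drawing has no formal charge on B8 or on N5.

How high is the barrier to this hydride shift, and where does it stand among its like?

Electronic energies in the gas phase, barriers from the reactant at its lowest located minimum; both levels on geometries from B3LYP-D3(BJ)/def2-SVP.

The barrier of this step: 25.9 kcal/mol at B3LYP/def2-SVP; 26.2 kcal/mol at B3LYP-D3(BJ)/def2-SVP; the move, +0.3 kcal/mol. The moves of 108 steps computed alike in its class have the median 0.0 kcal/mol; eight of ten of those steps lie between -0.5 kcal/mol and +0.6 kcal/mol: this step lies inside that span. Little comes from the class's median move, 0.0 kcal/mol, so look to the allowance; the barrier at B3LYP-D3(BJ)/def2-SVP of a next step computed alike is estimated by its barrier at B3LYP/def2-SVP with the class's median added, give or take 0.6 kcal/mol: in the class itself that held for eight of ten or more of the steps. Taken as it is, this step's barrier at B3LYP/def2-SVP misses the one at B3LYP-D3(BJ)/def2-SVP by 0.3 kcal/mol; the class's median added gives a sum of 25.9 kcal/mol, 0.3 kcal/mol away: within the allowance. The 108 steps counted include this step.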